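Look at the starting diene with me, `c1ccc([CH2:3]/[CH:1]=[CH:7]\[CH:2]=[CH2:9])cc1`, and read off what sits where. C3 is a saturated carbon that carries the phenyl group, the hydrogen H3 and a second hydrogen. C3 is joined to C1, and the chain then runs on through C7 and C2 to the methylene end C9. As drawn, C1-C7 and C2-C9 are the double bonds of the reactant.

What has to change? H3-C3 breaks and H3-C9 forms, so the hydrogen moves from one end of the five-carbon chain to the other. C3-C1 rises to a double bond, and C7-C2 rises to a double bond. C1-C7 drops to a single bond, and C2-C9 drops to a single bond. C9 ends as a methyl group, and the phenyl group now stands on a double-bonded carbon.

Where is the fork, if the bonds are the same? It lies in the configuration of the product. One way is the ZZ-alkenes path, `c1ccc([CH2:3]/[CH:1]=[CH:7]\[CH:2]=[CH2:9])cc1>>c1ccc(/[CH:3]=[CH:1]\[CH:7]=[CH:2]/[CH3:9])cc1`, which ends at `C/C=C\C=C/c1ccccc1`. The other way is the EZ-alkenes path, `c1ccc([CH2:3]/[CH:1]=[CH:7]\[CH:2]=[CH2:9])cc1>>c1ccc(/[CH:3]=[CH:1]/[CH:7]=[CH:2]\[CH3:9])cc1`, which ends at `C/C=C\C=C\c1ccccc1`. You can see from the two drawings that the paths part only at the double bond next to the phenyl group.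

What would you say from the structures alone? The forecaster pictured the hydrogen bridging the two chain ends in a cyclic arrangement. It reasoned that the phenyl group on the departing carbon could then point either outward or inward. The forecaster argued that the outward position should leave the phenyl group conjugated with the growing double bond, and that it should lead to the E configuration there. The inward position was expected to press the phenyl group against the other chain end and to twist it away from conjugation, and the forecaster thought that this would lead to the Z configuration. The forecaster expected that the path to the E,Z diene would have the lower barrier.

Now we need energies, and one convention covers them: what follows is electronic energy at ωB97M-V/def2-TZVP on geometries from B3LYP-D3(BJ)/def2-SVP in the gas phase wherever nothing else is named, with each barrier counted from the reactant at its lowest located minimum. On which barrier comes out where, the blind forecast that the EZ-alkenes path would have the lower barrier holds: the barrier in electronic energy above the reactant at its lowest located minimum at ωB97M-V/def2-TZVP//B3LYP-D3(BJ)/def2-SVP in the gas phase on the ZZ-alkenes path, 37.8 kcal/mol, is higher than that on the EZ-alkenes path, 35.4 kcal/mol. The barrier in electronic energy above the reactant at its lowest located minimum at ωB97M-V/def2-TZVP//B3LYP-D3(BJ)/def2-SVP in the gas phase of the ZZ-alkenes path lies 2.4 kcal/mol above that of the EZ-alkenes path. As to the size of that gap, the blind forecast of 3.0 kcal/mol for the gap by which the EZ-alkenes path would lie below the other, both barriers taken in electronic energy above the reactant at its lowest located minimum at ωB97M-V/def2-TZVP//B3LYP-D3(BJ)/def2-SVP in the gas phase, came out 0.6 kcal/mol too large, which counts as a hit. The computed verdict is that the EZ-alkenes path is favoured over the ZZ-alkenes path, of the paths computed.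

How do the products compare? In the calculation, the reaction energy in electronic energy between the separate, relaxed molecules of the two sides at ωB97M-V/def2-TZVP//B3LYP-D3(BJ)/def2-SVP in the gas phase on the ZZ-alkenes path, -2.5 kcal/mol, is higher than that on the EZ-alkenes path, -4.7 kcal/mol.

What do the two saddle points look like from inside? A word on terms: by bond order is meant the Wiberg bond order in the IAO basis, by charge the IAO charge, at B3LYP-D3(BJ)/def2-SVP. For the hydrogen in flight, at the ZZ-alkenes transition state, H3-C3 and H3-C9 are about equally far along, and H3-C3 and H3-C9 are about equally far along at the EZ-alkenes transition state. On the position along the way, the transition state is central in both paths. Set side by side, the two paths are about the same in the share of its change in bond order that H3-C9 has made, the share of its change in bond order that H3-C3 has made, the charge on H3, the charge on C3 and the charge on C9, all at the transition state.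

Does the geometry's own level tell you the same order? There, the barrier in electronic energy above the reactant at its lowest located minimum at B3LYP-D3(BJ)/def2-SVP in the gas phase on the ZZ-alkenes path, 33.4 kcal/mol, is higher than that on the EZ-alkenes path, 31.1 kcal/mol.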